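Student: Which atoms of these two molecules end up bonded to each other, and what does the product look like?

Tutor: Start with the groups at the reacting atoms. In `FC(F)(F)[C:6]#[N+:1][S-:3]` a trifluoromethyl group sits on C6, C6 is triple-bonded to N1, and N1 carries the terminal sulfur S3. In `CN(C)[C:7]#[N:2]` a dimethylamino group sits on C7, and C7 is triple-bonded to the terminal nitrogen N2. The product side is `CN(C)[c:7]1[s:3][n:1][c:6](C(F)(F)F)[n:2]1`.

As drawn, from left to right, this step is a 1,3-dipolar cycloaddition of a nitrile sulfide to a nitrile.

The nitrile sulfide has its formal charges on neighbouring atoms: plus on N1 and minus on S3. The product is drawn with no formal charge. Two bonds form. C6-N2 forms, joining the carbon that bears the trifluoromethyl group to the nitrile nitrogen of the other molecule, and S3-C7 forms, joining the sulfur to the carbon that bears the dimethylamino group. No bond breaks as drawn. C6-N1 and N2-C7, triple bonds on the reactant side, stand as ring bonds on the product side. The new ring is five-membered and holds S3, N1, C6, N2 and C7 in that order. In it, C7 has S3 and N2 as ring neighbours, and C6 has N1 and N2.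

Only the level of the energy changes: the geometries are those of B3LYP-D3(BJ)/def2-SVP; reaction energies are differences between the separate, relaxed molecules of the two sides; all energies are electronic energies in the gas phase. This step's reaction energy reads -69.9 kcal/mol at B3LYP-D3(BJ)/def2-SVP and -66.5 kcal/mol at B3LYP-D3(BJ)/def2-TZVP; the shift is +3.4 kcal/mol. Over 61 counted steps of this class, the shift has its median at +3.3 kcal/mol; +2.6 kcal/mol to +4.0 kcal/mol holds eight of ten; among those counted, this step lies inside that span. For a further step in this class, the estimate of the reaction energy at B3LYP-D3(BJ)/def2-TZVP is the value at B3LYP-D3(BJ)/def2-SVP plus 3.3 kcal/mol; the margin is 0.7 kcal/mol (how far the span above reaches from its median); that margin is on the change of level alone. On this step: -69.9 kcal/mol plus 3.3 kcal/mol gives -66.6 kcal/mol, against -66.5 kcal/mol at B3LYP-D3(BJ)/def2-TZVP; 0.1 kcal/mol apart, inside the margin.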